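Start with the groups at the reacting atoms, straight off the drawing: `CC(=O)OC[C:9](C)(C)[c:7]1[n:3][o:4][c:5](=O)[o:2]1>>CC(=O)OC[C:9](C)(C)[N:3]=[C:7]=[O:2].O=[C:5]=[O:4]`. As drawn, from left to right, this step is a loss of carbon dioxide from a dioxazolone to an isocyanate (the Lossen type). C7 carries the side chain through C9, and C9 has four carbon neighbours on the left: C7, two methyl groups and a methylene. That methylene is bonded to the oxygen of an ester group, an acetate. The left side is a single molecule with a five-membered ring. Its ring atoms are C7, N3, O4, C5 and O2, and C5 also carries a carbonyl oxygen outside the ring. The right side has two molecules. One is the isocyanate, in which N3 is joined to C9 and to C7, and C7 ends in O2. The other is carbon dioxide, made of C5, O4 and the carbonyl oxygen of the ring. New on the product side is C9-N3: C9 passes from C7 to N3. Three bonds are gone: C9-C7, N3-O4 and C5-O2. C7-O2 rises to a double bond, and O4-C5 rises to a double bond. Electronic energies in the gas phase are used throughout; the two levels differ in how the energy is computed, not in the structures: the geometries are those of B3LYP-D3(BJ)/def2-SVP; by reaction energy is meant the difference between the separate, relaxed molecules of the two sides. This step's reaction energy is -41.3 kcal/mol at B3LYP-D3(BJ)/def2-SVP and -38.4 kcal/mol at ωB97M-V/def2-TZVP: the reaction energy shifts by +2.9 kcal/mol. Among the 256 steps counted for this class, the shift has a median of +3.1 kcal/mol, eight of ten from +2.8 kcal/mol to +3.5 kcal/mol; this step is among those counted and lies inside that span. Given a further step of the class, the estimate of the reaction energy at ωB97M-V/def2-TZVP is the value at B3LYP-D3(BJ)/def2-SVP plus 3.1 kcal/mol, allowing 0.4 kcal/mol, as far as that span reaches from the median; the margin is on the shift between the two levels alone, not on how accurate either level is. Applied to this step, the rule turns -41.3 kcal/mol into -38.2 kcal/mol (plus 3.1 kcal/mol), against -38.4 kcal/mol at ωB97M-V/def2-TZVP; the difference, 0.2 kcal/mol, is inside the margin.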